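In `CCC(=O)c1cnc[c:4]([N:3]=[N+:5]=[N-:8])[n:2]1>>CCC(=O)c1cnc[c:4]2[n:3][n:5][n:8][n:2]12` one bond has to be made, N2-N8, and the drawing shows no bond that has to be broken. The step drawn here, read from left to right, is an azide-tetrazole ring closure. N2 is a nitrogen of the six-membered ring, bonded to C4 and to the ring carbon that carries the propanoyl group. C4 carries the chain N3, N5, N8, with a formal positive charge on N5 and a formal negative charge on N8. The new bond joins the end of that chain to the ring atom bonded to C4, so a five-membered ring of N2, C4, N3, N5 and N8 closes onto the six-membered ring, and the two rings share C4 and N2. The product as drawn carries no formal charges. The propanoyl group stands outside the labelled atoms.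

The saddle point of this closure and the minima on both sides were optimised at B3LYP-D3(BJ)/def2-SVP in the gas phase; every other level here is a single point on those structures. What does the climb to that saddle point cost, and how far does the number differ from one level to another? Which levels shift it, and which leave it where it stands? As for the energies, unless something else is named, an energy here is an electronic energy at B3LYP-D3(BJ)/def2-SVP in the gas phase and a barrier is counted from the reactant at its lowest located minimum.

The single points are taken one functional after another, each set against the level of the geometry. In the opening single point of the series, with B3LYP-D3(BJ)/def2-SVP as the reference, B3LYP/6-31G(d)//B3LYP-D3(BJ)/def2-SVP gives a barrier, counted from the reactant at its lowest located minimum, that is 2.3 kcal/mol lower, in electronic energy in the gas phase. Next, with B3LYP-D3(BJ)/def2-SVP as the reference, M06-2X/6-311+G(d,p)//B3LYP-D3(BJ)/def2-SVP gives a barrier, counted from the reactant at its lowest located minimum, that is 1.4 kcal/mol higher, in electronic energy in the gas phase. For the third single point, with B3LYP-D3(BJ)/def2-SVP as the reference, PBE0-D3(BJ)/def2-SVP//B3LYP-D3(BJ)/def2-SVP moves the barrier, counted from the reactant at its lowest located minimum, by no more than 0.1 kcal/mol, in electronic energy in the gas phase: the two values count as about the same. In the fourth, with B3LYP-D3(BJ)/def2-SVP as the reference, ωB97X-D/6-311+G(d,p)//B3LYP-D3(BJ)/def2-SVP moves the barrier, counted from the reactant at its lowest located minimum, by no more than 0.2 kcal/mol, in electronic energy in the gas phase: the two values count as about the same. In the fifth and final one, with B3LYP-D3(BJ)/def2-SVP as the reference, ωB97X-D/def2-SVP//B3LYP-D3(BJ)/def2-SVP gives a barrier, counted from the reactant at its lowest located minimum, that is 1.6 kcal/mol higher, in electronic energy in the gas phase.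

Those are differences; the barriers themselves come next, in the same order of levels, with the level of the geometry at their head. One set of structures, the saddle point and the minima on both sides as optimised at B3LYP-D3(BJ)/def2-SVP, gives a barrier in electronic energy above the reactant at its lowest located minimum in the gas phase of 22.1 kcal/mol at B3LYP-D3(BJ)/def2-SVP, 19.8 kcal/mol at B3LYP/6-31G(d), 23.5 kcal/mol at M06-2X/6-311+G(d,p), 22.2 kcal/mol at PBE0-D3(BJ)/def2-SVP, 22.3 kcal/mol at ωB97X-D/6-311+G(d,p) and 23.7 kcal/mol at ωB97X-D/def2-SVP.

Now the other end of the step, the fused product. The closure to that product comes with a 5.4 kcal/mol reaction energy in electronic energy between the reactant and the product, each at its lowest located minimum at B3LYP-D3(BJ)/def2-SVP in the gas phase. The same pair of minima has a 2.9 kcal/mol reaction energy in electronic energy between the reactant and the product, each at its lowest located minimum at B3LYP/6-31G(d)//B3LYP-D3(BJ)/def2-SVP in the gas phase. On the same structures there is also a 2.1 kcal/mol reaction energy in electronic energy between the reactant and the product, each at its lowest located minimum at M06-2X/6-311+G(d,p)//B3LYP-D3(BJ)/def2-SVP in the gas phase. Next stands a 1.2 kcal/mol reaction energy in electronic energy between the reactant and the product, each at its lowest located minimum at PBE0-D3(BJ)/def2-SVP//B3LYP-D3(BJ)/def2-SVP in the gas phase. The series continues with a 1.3 kcal/mol reaction energy in electronic energy between the reactant and the product, each at its lowest located minimum at ωB97X-D/6-311+G(d,p)//B3LYP-D3(BJ)/def2-SVP in the gas phase. It closes with a 1.7 kcal/mol reaction energy in electronic energy between the reactant and the product, each at its lowest located minimum at ωB97X-D/def2-SVP//B3LYP-D3(BJ)/def2-SVP in the gas phase.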